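Note to self, reading the drawing `COC(=O)C[C:5]#[N+:3][S-:6].NC(=O)[CH:9]=[CH2:2]>>COC(=O)C[C:5]1=[N:3][S:6][CH2:2][C@H:9]1C(N)=O`: C5 carries a methylene, and that methylene carries a methyl ester; C9 carries a carboxamide group and one hydrogen; C2 is the bare methylene end of the alkene. As drawn, from left to right, this step is a 1,3-dipolar cycloaddition of a nitrile sulfide to an alkene.

On the left stand two molecules. `COC(=O)C[C:5]#[N+:3][S-:6]` is the nitrile sulfide: C5 is triply bonded to N3, N3 bears a formal positive charge, and the terminal S6 bears a formal negative charge. `[CH2:2]=[CH:9]C(N)=O` is acrylamide, with its double bond between C9 and C2. On the right stands one molecule, `COC(=O)C[C:5]1=[N:3][S:6][CH2:2][C@H:9]1C(N)=O`, with a five-membered ring made of C5, N3, S6, C2 and C9. Two bonds are new: C5-C9 joins the nitrile sulfide carbon to the alkene carbon bearing the carboxamide group, and S6-C2 joins the sulfur to the methylene end. C9-C2 drops to a single bond. C5-N3 is drawn triple on the left and double on the right. The product shows no formal charge on N3 or S6. C9 is a stereocentre in the product, drawn as one configuration.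

Both levels are run on one set of geometries, from B3LYP-D3(BJ)/def2-SVP; all energies are electronic energies in the gas phase; a reaction energy is the difference between the separate, relaxed molecules of the two sides. At B3LYP/def2-SVP this step's reaction energy is -42.3 kcal/mol; at B3LYP-D3(BJ)/def2-SVP it is -51.9 kcal/mol: a shift of -9.6 kcal/mol. For this class (792 counted steps), the median shift is -10.1 kcal/mol and eight of ten fall between -11.9 kcal/mol and -8.1 kcal/mol; among those counted, this step lies inside that span. Given a further step of the class, its reaction energy at B3LYP/def2-SVP less 10.1 kcal/mol stands for the one at B3LYP-D3(BJ)/def2-SVP, give or take 2.0 kcal/mol, as far as that span reaches from the median; such a margin covers the move from one level to the other and says nothing of the error left at the second. Applied to this step, the rule turns -42.3 kcal/mol into -52.4 kcal/mol (less 10.1 kcal/mol), against -51.9 kcal/mol at B3LYP-D3(BJ)/def2-SVP, a gap of 0.5 kcal/mol, inside the margin.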